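`C[Se:4]C1OCCO1.C1CC1[C:5](=[O:1])[O:3][OH:2]`

Notes on the selenium step, straight from the drawing. Se4 carries a methyl group and a ring carbon, and that carbon is the one between the two oxygens of a five-membered ring. The partner is a peracid: C5 bears a cyclopropyl group, the double-bonded O1 and the single-bonded O3, while O3 is tied to O2, which holds H2.

The step as drawn: `C[Se:4]C1OCCO1.C1CC1[C:5](=[O:1])[O:3][OH:2]>>C[Se@@:4](C1OCCO1)=[O:2].C1CC1[C:5]([OH:1])=[O:3]`.

The step drawn here, read from left to right, is an oxidation of a selenide to the selenoxide by a peracid.

Left side: the selenide and the peracid. Right side: the selenoxide, with O2 double-bonded to Se4 and a defined configuration marked at Se4, and the carboxylic acid, which has the cyclopropyl group on C5. Two bonds are new on the right, Se4-O2 and H2-O1. Two are gone, O2-O3 and O2-H2. O2 passes from O3 to Se4, and H2 passes from O2 to O1. At the acid carbon, C5-O1 drops to a single bond and O3-C5 rises to a double bond. O1 has C5 alone as a partner on the left, and C5 and the former H2 on the right. O3 has C5 and O2 on the left, and C5 alone on the right. Se4 holds two carbons on the left, and those two carbons plus O2 on the right.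

The two levels differ in how the energy is computed, not in the structures: the geometries are those of B3LYP-D3(BJ)/def2-SVP; the energies are electronic, in the gas phase; reaction energies are differences between the separate, relaxed molecules of the two sides. From B3LYP-D3(BJ)/def2-SVP to ωB97M-V/def2-TZVP this step's reaction energy goes from -25.6 kcal/mol to -30.0 kcal/mol: a shift of -4.4 kcal/mol. Within the class, over 47 counted steps, the median shift is -5.1 kcal/mol, with eight of ten between -6.0 kcal/mol and -3.7 kcal/mol; this step, not one of those counted, lies inside that span. Given a further step of the class, the estimate of the reaction energy at ωB97M-V/def2-TZVP is the value at B3LYP-D3(BJ)/def2-SVP less 5.1 kcal/mol, with a margin of 1.4 kcal/mol, as far as that span reaches from the median; that margin is on the change of level alone. Worked on this step, -25.6 kcal/mol less 5.1 kcal/mol makes -30.7 kcal/mol, against -30.0 kcal/mol at ωB97M-V/def2-TZVP, 0.7 kcal/mol away, inside the margin; without the median shift the two values lie 4.4 kcal/mol apart.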